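The diene `C/[CH:5]=[CH:3]/[CH:4]=[CH2:6]` and the carbon-sulfur double bond of `c1coc([CH:8]=[S:7])n1` enter all four paths, and each path ends in a six-membered ring that contains sulfur. In the diene, C5 carries the methyl group and C6 is the methylene end. In the other molecule, C8 carries the five-membered ring with its nitrogen and oxygen and is double-bonded to S7. The fork lies in which diene end takes the sulfur. With S7 at C5, the new bonds are C6-C8 and C5-S7, as in `C/[CH:5]=[CH:3]/[CH:4]=[CH2:6].c1coc([CH:8]=[S:7])n1>>C[C@@H:5]1[CH:3]=[CH:4][CH2:6][C@H:8](c2ncco2)[S:7]1`. With S7 at C6, they are C5-C8 and C6-S7, as in `C/[CH:5]=[CH:3]/[CH:4]=[CH2:6].c1coc([CH:8]=[S:7])n1>>C[C@@H:5]1[CH:3]=[CH:4][CH2:6][S:7][C@H:8]1c1ncco1`. Each of these two connections is reached along one endo and one exo path, with a ring of six reacting atoms at every transition state. In every path C3-C4 rises to a double bond; C5-C3 drops to a single bond, C4-C6 drops to a single bond and C8-S7 drops to a single bond.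

How far has each new bond come at each transition state? What barrier does each path show, and can the four be told apart? Throughout, the charges are IAO charges and the bond orders are of Wiberg's kind, in the IAO basis, at B3LYP-D3(BJ)/def2-SVP.

The endo sulfur at more-substituted end path makes C6-C8 and C5-S7. C6-C8 has covered 32% of the way to its product bond order at the transition state of the endo sulfur at more-substituted end path, and C5-S7 has covered 32% of the way to its product bond order. Energies are given in electronic energy at ωB97M-V/def2-TZVP//B3LYP-D3(BJ)/def2-SVP in the gas phase and a barrier is counted from the separated molecules, unless something else is named. In the calculation this path has a barrier of 6.3 kcal/mol in electronic energy above the separated molecules at ωB97M-V/def2-TZVP//B3LYP-D3(BJ)/def2-SVP in the gas phase on the endo sulfur at more-substituted end path.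

The exo sulfur at less-substituted end path makes C5-C8 and C6-S7. C5-C8 has covered 21% of the way to its product bond order at the transition state of the exo sulfur at less-substituted end path, and C6-S7 has covered 49% of the way to its product bond order. This path shows a barrier of 5.4 kcal/mol in electronic energy above the separated molecules at ωB97M-V/def2-TZVP//B3LYP-D3(BJ)/def2-SVP in the gas phase on the exo sulfur at less-substituted end path.

The exo sulfur at more-substituted end path makes C6-C8 and C5-S7. C6-C8 has covered 30% of the way to its product bond order at the transition state of the exo sulfur at more-substituted end path, and C5-S7 has covered 40% of the way to its product bond order. This path comes to a barrier of 6.5 kcal/mol in electronic energy above the separated molecules at ωB97M-V/def2-TZVP//B3LYP-D3(BJ)/def2-SVP in the gas phase on the exo sulfur at more-substituted end path.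

The endo sulfur at less-substituted end path makes C5-C8 and C6-S7. C5-C8 has covered 21% of the way to its product bond order at the transition state of the endo sulfur at less-substituted end path, and C6-S7 has covered 50% of the way to its product bond order. This path has a barrier of 6.2 kcal/mol in electronic energy above the separated molecules at ωB97M-V/def2-TZVP//B3LYP-D3(BJ)/def2-SVP in the gas phase on the endo sulfur at less-substituted end path.

The two paths that bond S7 to C6 are the pair to set side by side. The barrier in electronic energy above the separated molecules at ωB97M-V/def2-TZVP//B3LYP-D3(BJ)/def2-SVP in the gas phase of the exo sulfur at less-substituted end path and that of the endo sulfur at less-substituted end path lie 0.8 kcal/mol apart, which counts as about the same. The exo sulfur at less-substituted end path and the endo sulfur at less-substituted end path lie too close to name a winner. For the two exo paths, from the exo sulfur at more-substituted end path to the exo sulfur at less-substituted end path the barrier in electronic energy above the separated molecules at ωB97M-V/def2-TZVP//B3LYP-D3(BJ)/def2-SVP in the gas phase goes down by 1.1 kcal/mol, from 6.5 kcal/mol to 5.4 kcal/mol. For the two paths that bond S7 to C5, the barrier in electronic energy above the separated molecules at ωB97M-V/def2-TZVP//B3LYP-D3(BJ)/def2-SVP in the gas phase on the endo sulfur at more-substituted end path, 6.3 kcal/mol, and that on the exo sulfur at more-substituted end path, 6.5 kcal/mol, are about the same. Across the four, the calculation has a range of 1.1 kcal/mol between the lowest and the highest value of the barrier in electronic energy above the separated molecules at ωB97M-V/def2-TZVP//B3LYP-D3(BJ)/def2-SVP in the gas phase in the series.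

What sets the transition states apart? The two atoms of the carbon-sulfur double bond come next. In rising order of the charge on S7 at the transition state: the endo sulfur at more-substituted end path, -0.07 e; the exo sulfur at more-substituted end path, 0.00 e; the endo sulfur at less-substituted end path, 0.07 e, and the exo sulfur at less-substituted end path, 0.07 e, about the same. In rising order of the charge on C8 at the transition state: the exo sulfur at less-substituted end path, -0.32 e, and the endo sulfur at less-substituted end path, -0.31 e, about the same; the exo sulfur at more-substituted end path, -0.28 e; the endo sulfur at more-substituted end path, -0.25 e.

How do the two new bonds stand to each other within a path? C5-S7 and C6-C8 are about equally far along at the transition state of the endo sulfur at more-substituted end path. On the paths that bond S7 to C6, C6-S7 is further along than C5-C8 at the transition state of the exo sulfur at less-substituted end path, and at the transition state of the endo sulfur at less-substituted end path, C5-C8 is less advanced than C6-S7. As for the place of the saddle point along the way, the transition state is early in all four paths.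

The four products are `C[C@@H]1C=CC[C@H](c2ncco2)S1`, `C[C@@H]1C=CCS[C@H]1c1ncco1`, `C[C@H]1C=CC[C@H](c2ncco2)S1` and `C[C@@H]1C=CCS[C@@H]1c1ncco1`. In the calculation they stand in rising order of the reaction energy in electronic energy between the separate, relaxed molecules of the two sides at ωB97M-V/def2-TZVP//B3LYP-D3(BJ)/def2-SVP in the gas phase: the endo sulfur at more-substituted end path, -42.2 kcal/mol, and the exo sulfur at less-substituted end path, -42.0 kcal/mol, and the exo sulfur at more-substituted end path, -42.0 kcal/mol, and the endo sulfur at less-substituted end path, -41.6 kcal/mol, about the same.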